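An acetyl group and a methyl group sit on one quaternary ring carbon of the reactant `CC(=O)[C@@]1(C)C[C@H]2C=N[C@@H]1N=N2`, labelled `CC(=O)[C@@]1(C)C[C@H:7]2[CH:2]=[N:3][C@@H:1]1[N:8]=[N:9]2`, and this carbon is bonded directly to C1. C1 also holds one hydrogen and is bonded to N3 and N8. The other bridgehead, C7, holds one hydrogen and is bonded to C2, N9 and a methylene carbon. That methylene carbon is the second neighbour of the quaternary carbon, and it separates the acetyl and methyl groups from C7. C2 carries one hydrogen and is double-bonded to N3, which bears no substituent. The skeleton has eight ring atoms: three bridges of two atoms each join the two bridgeheads, one of two carbons, one of a carbon and a nitrogen, and one of two nitrogens. Each of the three rings in this skeleton is six-membered.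

In the reaction `CC(=O)[C@@]1(C)C[C@H:7]2[CH:2]=[N:3][C@@H:1]1[N:8]=[N:9]2>>CC(=O)[C@@]1(C)C[CH:7]=[CH:2][N:3]=[CH:1]1.[N:9]#[N:8]`, the two-nitrogen bridge leaves as dinitrogen, `[N:9]#[N:8]`: C7-N9 and N8-C1 break, and N9-N8 rises to a triple bond. In the same step, C7-C2 rises to a double bond, C1-N3 rises to a double bond, and N3-C2 drops to a single bond. No bond of the acetyl or methyl group changes. The product `CC(=O)[C@]1(C)[CH:1]=[N:3][CH:2]=[CH:7]C1` is a single six-membered ring of five carbons and one nitrogen. The quaternary carbon keeps its acetyl and methyl groups in this ring, and its two ring neighbours are C1 and the methylene carbon. The methylene carbon stands beside C7, while C1, C2 and C7 each keep their one hydrogen. Of the three stereocentres drawn in the reactant, the quaternary carbon alone remains one in the product.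

As drawn, this reaction is a retro-Diels-Alder loss of dinitrogen from the bicyclic adduct of an azine and an alkene; a card of that class is counted over 40 such reactions that we have computed ourselves, each with a path that joins its two ends; all of them start from the adduct of a 1,2,4-triazine and a 1,1-disubstituted alkene. A barrier counts from the minimum at the reactant end of the path; all energies are electronic, at ωB97M-V/def2-TZVP//B3LYP-D3(BJ)/def2-SVP in the gas phase. The card's median barrier is 10.2 kcal/mol, and eight of ten of its barriers lie between 9.3 kcal/mol and 11.2 kcal/mol. Tried on its own members, each left out in turn, the median of the others misses the calculated barrier by 0.7 kcal/mol on the mean; 100% of these estimates lie within two kcal/mol. Made without this reaction, the estimate is 10.2 kcal/mol. Its calculated barrier is 11.4 kcal/mol. That lies over the upper end of the span of the card's middle eight tenths. At 1.2 kcal/mol too low, the estimate's miss is about as large as the card's mean error of 0.7 kcal/mol. At the saddle point, C7-N9: between 1.80 Å and 1.87 Å in eight of ten of the card's reactions, 1.82 Å by the card's estimate, 1.87 Å in the calculation; N8-C1: between 1.77 Å and 1.84 Å in eight of ten of the card's reactions, 1.82 Å by the card's estimate, 1.79 Å in the calculation. Judged by how far the bond changes have come, the transition state is early.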